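The same two molecules stand at the start of all four paths: `[CH2:9]=[O+:6][O-:5]` and `c1cc([CH:8]=[CH2:3])co1`. In the three-atom molecule, C9 is doubly bonded to O6, which bears the positive formal charge, and the terminal O5 bears the negative one. In the alkene, a vinyl group hangs on a furan ring: C8 carries the ring and one hydrogen, and C3 is the terminal methylene carbon. The two ends of the three-atom molecule, C9 and O5, each need a partner on the double bond, and there are two ways to assign them. One way is drawn as `[CH2:9]=[O+:6][O-:5].c1cc([CH:8]=[CH2:3])co1>>c1cc([C@H:8]2[CH2:9][O:6][O:5][CH2:3]2)co1`: C9-C8 forms and O5-C3 forms. The other is drawn as `[CH2:9]=[O+:6][O-:5].c1cc([CH:8]=[CH2:3])co1>>c1cc([C@@H:8]2[O:5][O:6][CH2:9][CH2:3]2)co1`: C9-C3 forms and O5-C8 forms. In either case C9-O6 drops to a single bond and C8-C3 drops to a single bond. Each drawn product holds a five-membered ring with two adjacent oxygens. The products differ in the place of the furan ring: with C9-C8 the ring stands on a carbon bonded to two ring carbons, with O5-C8 on a carbon bonded to a ring oxygen. Each assignment comes in an endo and an exo shape of the transition state, which gives four paths.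

How far have the new bonds come at each transition state? How high is each barrier? Which assignment and which shape go with which barrier? What reaction energy does each product bring?

For the geometries, bond orders are Wiberg bond orders in the IAO basis, at B3LYP-D3(BJ)/def2-SVP. Start with the assignment that joins C9 to the substituted carbon. The optimised exo structure has C9-C8 at 2.48 Å and O5-C3 at 2.29 Å at the transition state of the exo substituted carbon at carbon path, and on average the two forming bonds stand at 22% of their change in bond order. The endo counterpart has C9-C8 at 2.44 Å and O5-C3 at 2.35 Å at the transition state of the endo substituted carbon at carbon path, and on average the two forming bonds stand at 20% of their change in bond order. The assignment that joins O5 to the substituted carbon comes next. Its exo structure has C9-C3 at 2.47 Å and O5-C8 at 2.59 Å at the transition state of the exo substituted carbon at oxygen path, and on average the two forming bonds stand at 15% of their change in bond order. Its endo counterpart has C9-C3 at 2.45 Å and O5-C8 at 2.55 Å at the transition state of the endo substituted carbon at oxygen path, and on average the two forming bonds stand at 17% of their change in bond order.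

What do these four geometries come to in energy? For everything that comes now, the level is ωB97M-V/def2-TZVP//B3LYP-D3(BJ)/def2-SVP in the gas phase and the energies are given in electronic energy, unless something else is named; a barrier is counted from the separated molecules. Across the four transition states, in rising order of the barrier in electronic energy above the separated molecules at ωB97M-V/def2-TZVP//B3LYP-D3(BJ)/def2-SVP in the gas phase: the exo substituted carbon at oxygen path, -4.2 kcal/mol; the endo substituted carbon at oxygen path, -2.8 kcal/mol, and the endo substituted carbon at carbon path, -2.3 kcal/mol, and the exo substituted carbon at carbon path, -1.9 kcal/mol, about the same.

Now the two shapes of the assignment at oxygen stand side by side. The exo substituted carbon at oxygen path is favoured over the endo substituted carbon at oxygen path, of the paths computed, and the barrier in electronic energy above the separated molecules at ωB97M-V/def2-TZVP//B3LYP-D3(BJ)/def2-SVP in the gas phase of the exo substituted carbon at oxygen path lies 1.4 kcal/mol below that of the endo substituted carbon at oxygen path. Set against the endo shape of the assignment at carbon, the barrier in electronic energy above the separated molecules at ωB97M-V/def2-TZVP//B3LYP-D3(BJ)/def2-SVP in the gas phase of the exo substituted carbon at oxygen path lies 1.9 kcal/mol below that of the endo substituted carbon at carbon path. Set against the exo shape of that assignment, the barrier in electronic energy above the separated molecules at ωB97M-V/def2-TZVP//B3LYP-D3(BJ)/def2-SVP in the gas phase of the exo substituted carbon at oxygen path lies 2.3 kcal/mol below that of the exo substituted carbon at carbon path. The series as a whole shows a range of 2.3 kcal/mol between the lowest and the highest value of the barrier in electronic energy above the separated molecules at ωB97M-V/def2-TZVP//B3LYP-D3(BJ)/def2-SVP in the gas phase in the series.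

The products come next, and in rising order of the reaction energy in electronic energy between the separate, relaxed molecules of the two sides at ωB97M-V/def2-TZVP//B3LYP-D3(BJ)/def2-SVP in the gas phase: the endo substituted carbon at oxygen path, -69.3 kcal/mol, and the exo substituted carbon at oxygen path, -69.3 kcal/mol, and the endo substituted carbon at carbon path, -68.4 kcal/mol, and the exo substituted carbon at carbon path, -68.4 kcal/mol, about the same.

Where do the four transition states stand on the way from the reactants to the products? In the calculation, the transition state is early in all four paths. How evenly do the two new bonds share the progress at each of them? In rising order of the synchronicity at the transition state: the exo substituted carbon at oxygen path, 0.77, and the endo substituted carbon at oxygen path, 0.79, about the same; the exo substituted carbon at carbon path, 0.96, and the endo substituted carbon at carbon path, 0.98, about the same. Bond by bond, O5-C3 and C9-C8 are about equally far along at the transition state of the exo substituted carbon at carbon path, and O5-C3 and C9-C8 are about equally far along at the transition state of the endo substituted carbon at carbon path.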